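`C[Si](C)(C)[C:4](=[CH2:8])[CH-:7][N+:1](C)=[CH2:9]`

The two reactions differ in one group: C4 carries a trimethylsilyl group, bonded through silicon, in one member and a tert-butoxy group, bonded through oxygen, in the other. Everything else is the same. The trimethylsilyl member starts from `C=C([CH-][N+](=C)C)[Si](C)(C)C` and the tert-butoxy member from `C=C([CH-][N+](=C)C)OC(C)(C)C`. The step of the trimethylsilyl member, with labels on the reacting atoms, is `C[Si](C)(C)[C:4](=[CH2:8])[CH-:7][N+:1](C)=[CH2:9]>>C[Si](C)(C)[C:4]1=[CH:7][N:1](C)[CH2:9][CH2:8]1`. In each reactant a chain runs from the methylene end C8 through C4 and C7 to N1, and N1 bears a methyl group and the other methylene end, C9. The drawing puts a formal negative charge on C7 and a formal positive charge on N1; the product carries neither. C9-C8 forms and closes the ring, C7-C4 rises to a double bond, C4-C8 drops to a single bond, and N1-C9 drops to a single bond. The drawn product is a five-membered ring that holds one nitrogen. The varied group stands on an atom that takes no new neighbour: C4 lies next to C8, one end of the new bond, and it belongs to both C7-C4 and C4-C8. Several questions are open. How high is the barrier with each group? How far has C9-C8 come at each transition state? What charge sits on C8 and on C9 there, and where does each step end?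

Now the barrier. Energies are given in electronic energy at ωB97M-V/def2-TZVP//B3LYP-D3(BJ)/def2-SVP in the gas phase, unless something else is named, and a barrier is counted from the reactant at its lowest located minimum. In the calculation, from the tert-butoxy member to the trimethylsilyl member the barrier in electronic energy above the reactant at its lowest located minimum at ωB97M-V/def2-TZVP//B3LYP-D3(BJ)/def2-SVP in the gas phase goes down by 2.0 kcal/mol, from 9.5 kcal/mol to 7.5 kcal/mol. Alongside it, the barrier in electronic energy above the reactant at its lowest located minimum at B3LYP-D3(BJ)/def2-SVP in the gas phase for the trimethylsilyl member, 8.2 kcal/mol, is lower than that for the tert-butoxy member, 10.1 kcal/mol.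

Next come the transition states, with the new bond as the place to start. The bond orders are of Wiberg's kind, in the IAO basis and the charges are IAO charges, at B3LYP-D3(BJ)/def2-SVP. The transition state is early in both members. For the new bond, the share of its change in bond order that C9-C8 has made at the transition state of the tert-butoxy member, 31%, and that at the transition state of the trimethylsilyl member, 29%, are about the same. C8, bonded to C4, is the end of that bond next to the varied group, and the charge on C8 at the transition state of the trimethylsilyl member, -0.33 e, is more positive than that at the transition state of the tert-butoxy member, -0.40 e. At C9, the end bonded to N1, the charge on C9 at the transition state of the trimethylsilyl member, -0.29 e, is more negative than that at the transition state of the tert-butoxy member, -0.25 e. Both steps end in the drawn ring, and the reaction energy in electronic energy between the separate, relaxed molecules of the two sides at ωB97M-V/def2-TZVP//B3LYP-D3(BJ)/def2-SVP in the gas phase for the tert-butoxy member, -41.8 kcal/mol, is higher than that for the trimethylsilyl member, -48.9 kcal/mol. Does the charge on C9 at the transition state go along with the barrier in this pair? In this pair the lower barrier in electronic energy above the reactant at its lowest located minimum at ωB97M-V/def2-TZVP//B3LYP-D3(BJ)/def2-SVP in the gas phase goes with the more negative charge on C9 at the transition state.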